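`C/[N+:4]([CH2-:5])=[CH:9]\C.C[C:2]#[C:6]CO`

Methyl groups sit on N4 and on C9 of the ylide, C9 also carries one hydrogen, and C5 is a methylene end with two hydrogens; on the alkyne, C2 bears a methyl group and C6 a hydroxymethyl group, as drawn in `C/[N+:4]([CH2-:5])=[CH:9]\C.C[C:2]#[C:6]CO>>C[N:4]1[CH2:5][C:2](C)=[C:6](CO)[C@H:9]1C`. The step drawn here, read from left to right, is a 1,3-dipolar cycloaddition of an azomethine ylide to an alkyne. On the left stand two separate molecules. The ylide is neutral overall, with a formal positive charge on N4 and a formal negative charge on C5, and N4 is double-bonded to C9. The alkyne has its triple bond between C2 and C6, and the hydroxyl oxygen of its alcohol group lies one carbon away from C6. On the right stands one molecule, a five-membered ring built from N4, C5, C2, C6 and C9, which bears no formal charges. Two bonds are new on this side, C9-C6 and C5-C2. No bond between two atoms is gone. C9-N4 drops to a single bond, and C6-C2 is the double bond of the ring. C9 is a stereocentre in the product, drawn with one defined configuration, and it is the only such centre. Electronic energies in the gas phase are used throughout; reaction energies are differences between the separate, relaxed molecules of the two sides; one set of geometries, optimised at B3LYP-D3(BJ)/def2-SVP, serves both levels. This step's reaction energy reads -80.7 kcal/mol at B3LYP/def2-SVP and -89.0 kcal/mol at B3LYP-D3(BJ)/def2-SVP, a shift of -8.3 kcal/mol. In this class, with 482 steps counted, the shift has a median of -7.4 kcal/mol, eight of ten from -9.2 kcal/mol to -6.0 kcal/mol; this step is among those counted and lies inside that span. As to a further step of the class, the reaction energy at B3LYP-D3(BJ)/def2-SVP is estimated as the one at B3LYP/def2-SVP less 7.4 kcal/mol, usually to within 1.8 kcal/mol (how far that span reaches from its median); the margin tells how well the one level can stand in for the other in this class, not how accurate either is. Applied to this step, the rule turns -80.7 kcal/mol into -88.1 kcal/mol (less 7.4 kcal/mol), against -89.0 kcal/mol at B3LYP-D3(BJ)/def2-SVP, 0.9 kcal/mol away, inside the margin.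

How often such an estimate holds was counted on some computed cases of the class; for further cases it may hold less often.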